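In `C[SiH:7](C)[CH2:8]/[CH:6]=[CH:5]/c1ccccc1>>C[SiH:7](C)[C@@H:5](c1ccccc1)[CH:6]=[CH2:8]`, the bond to be made is Si7-C5 and the bond to be broken is Si7-C8. The step drawn here, read from left to right, is a 1,3-silyl shift of an allylsilane.

What is the reactant? Si7 is a silicon atom that bears two methyl groups and one hydrogen, and its fourth bond goes to the methylene carbon C8. C8 is joined to C6, and C6 is joined by a double bond to C5. C5 carries a phenyl group and one hydrogen, and C6 carries one hydrogen. The double bond is drawn trans, with C8 and the phenyl group on opposite sides of it. The reactant as drawn has no stereocentre.

What happens at silicon? The silicon atom exchanges one carbon partner for another, at the two ends of the three-carbon chain C8, C6, C5. Si7-C8 breaks and Si7-C5 forms. The two methyl groups and the hydrogen on Si7 stay where they are, and no atom enters or leaves the molecule.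

What happens in the carbon chain? C8-C6 rises to a double bond, and C6-C5 drops to a single bond. The three carbons stay connected in the same sequence, and C8 keeps its two hydrogens.

What is new in the product? C8 is now the methylene end of a terminal vinyl group. C5 is now a stereocentre, drawn as one enantiomer, and bears the dimethylsilyl group, the phenyl group, one hydrogen and C6.

Counted from the reactant at its lowest located minimum: electronic energies, gas phase, geometries from B3LYP-D3(BJ)/def2-SVP throughout. At M06-2X/def2-TZVP this step's barrier is 46.3 kcal/mol, at ωB97M-V/def2-TZVP 47.9 kcal/mol: a move by +1.6 kcal/mol. Over 138 steps of the class, computed alike, that change has a median of +1.5 kcal/mol; its middle eight tenths run from +1.1 kcal/mol to +2.0 kcal/mol: this step lies inside that span. What to allow for on a next step of this class computed alike: 0.5 kcal/mol around the barrier at M06-2X/def2-TZVP with the class's median added, as in eight of ten or more of these steps. For this step the sum is 47.8 kcal/mol and the barrier at ωB97M-V/def2-TZVP 47.9 kcal/mol: 0.1 kcal/mol apart, within the allowance; without the median added the miss is 1.6 kcal/mol; this step is itself among the 138 steps counted.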